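The question is what this step does to the bonds of its ring, how high its barrier stands, and what that barrier allows for a next step of the same class. In `CC(=O)[C:8]1=[CH:4][C:9](=O)[C@@H:6]1F>>CC(=O)/[C:8]([CH:4]=[C:9]=O)=[CH:6]/F`, the structures show an acetyl group on C8, one hydrogen on C4, a carbonyl oxygen on C9, and a fluorine with one hydrogen on C6. The step drawn here, read from left to right, is an electrocyclic ring opening of a cyclobutenone to a vinylketene.

The reactant `CC(=O)[C:8]1=[CH:4][C:9](=O)[C@@H:6]1F` holds a four-membered ring made of carbon atoms alone. Going round it, C8 is joined by a double bond to C4, C4 by a single bond to the carbonyl carbon C9, C9 by a single bond to C6, and C6 by a single bond to C8. C8 carries the acetyl group and no hydrogen, and C6 is the one stereocentre of the molecule as drawn.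

All four of the ring's atoms change their bonding partners or bond types, two on each side of C9-C6, the one bond that breaks. No bond forms between atoms that were apart in the reactant. C9-C4 rises to a double bond. C8-C6 rises to a double bond. C4-C8 drops to a single bond. The acetyl group, the fluorine and both ring hydrogens stay on the atoms that carry them in the reactant.

The product `CC(=O)/[C:8]([CH:4]=[C:9]=O)=[CH:6]/F` is an open chain. C9 now bears only its oxygen and C4, as the central carbon of a ketene, and C6 bears fluorine and hydrogen at the end of a new double bond to C8.

Gas phase, electronic energies, barriers from the reactant at its lowest located minimum; the geometries come from B3LYP-D3(BJ)/def2-SVP. 35.2 kcal/mol at M06-2X/def2-TZVP, 36.3 kcal/mol at ωB97M-V/def2-TZVP: this step's barrier moves by +1.1 kcal/mol between the two. In its class, 578 steps computed alike, the same change comes to +0.8 kcal/mol in the median and to between +0.4 kcal/mol and +1.2 kcal/mol in eight of ten: this step lies inside that span. For a next step of this class computed alike: add the class's median to the barrier at M06-2X/def2-TZVP and allow for 0.4 kcal/mol: so near the sum came to the barrier at ωB97M-V/def2-TZVP in eight of ten or more of these steps. Held against this step: the sum, 36.0 kcal/mol, lies 0.3 kcal/mol from the barrier at ωB97M-V/def2-TZVP, 36.3 kcal/mol: inside the allowance.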